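Five atoms make up the ring in which the bonds change in `C1CC1[C:2]#[N+:8][O-:3].COC(=O)[C:1]#[N:4]>>COC(=O)[c:1]1[o:3][n:8][c:2](C2CC2)[n:4]1`: C2, N8 and O3 come from one molecule, C1 and N4 from the other. The step drawn here, read from left to right, is a 1,3-dipolar cycloaddition of a nitrile oxide to a cyano group. As drawn, C2 is triply bonded to N8 and carries the three-membered ring, while C1 is triply bonded to N4 and carries the ester group. Two bonds form, C2-N4 and O3-C1. In the new ring O3 stays bonded to N8, and C1 and C2 are both bonded to N4.

How high is the barrier of this step? Which number answers that question, once the kind of energy, the level of theory and the medium are allowed to vary? And where does the step end?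

A number needs its terms. Here the level is ωB97M-V/def2-TZVP//B3LYP-D3(BJ)/def2-SVP in the gas phase, energies are told in electronic energy and a barrier is measured from the separated molecules, save where something else is named. On that footing the step has a 9.8 kcal/mol barrier at ωB97M-V/def2-TZVP//B3LYP-D3(BJ)/def2-SVP in the gas phase, in electronic energy, above the separated molecules.

Now the kind of energy, one term at a time. The vibrational ground state brings the step to a 10.6 kcal/mol barrier at ωB97M-V/def2-TZVP//B3LYP-D3(BJ)/def2-SVP in the gas phase, in electronic energy with zero-point energy, above the separated molecules. The enthalpy of activation is the difference in enthalpy between the transition state and the reactants, with vibrational and thermal energy counted in. The step then shows a 10.1 kcal/mol barrier at ωB97M-V/def2-TZVP//B3LYP-D3(BJ)/def2-SVP in the gas phase, in enthalpy, above the separated molecules. In free energy, the calculation arrives at a 22.9 kcal/mol barrier at ωB97M-V/def2-TZVP//B3LYP-D3(BJ)/def2-SVP in the gas phase, in free energy (harmonic, 1 atm), above the separated molecules. Treating the low modes by a separate scheme gives a 23.9 kcal/mol barrier at ωB97M-V/def2-TZVP//B3LYP-D3(BJ)/def2-SVP in the gas phase, in free energy (low modes after Grimme, 1 atm), above the separated molecules. A change of standard state gives a 21.0 kcal/mol barrier at ωB97M-V/def2-TZVP//B3LYP-D3(BJ)/def2-SVP in the gas phase, in free energy (harmonic, 1 M), above the separated molecules. The same change, applied to the low-mode scheme, gives a 22.0 kcal/mol barrier at ωB97M-V/def2-TZVP//B3LYP-D3(BJ)/def2-SVP in the gas phase, in free energy (low modes after Grimme, 1 M), above the separated molecules.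

The structures can also stay as they are while the method of the energy varies. In that comparison, with the saddle point and the minima on both sides kept as optimised at B3LYP-D3(BJ)/def2-SVP, the barrier in electronic energy above the separated molecules in the gas phase comes to 6.5 kcal/mol at B3LYP-D3(BJ)/def2-SVP, 10.0 kcal/mol at M06-2X/6-31G(d), 12.8 kcal/mol at M06-2X/def2-TZVP, 11.7 kcal/mol at ωB97X-D/6-311+G(d,p) and 9.8 kcal/mol at ωB97M-V/def2-TZVP. Each entry also stands at its own distance from the level of the geometry. To begin with, in electronic energy in the gas phase, the change from B3LYP-D3(BJ)/def2-SVP to M06-2X/6-31G(d)//B3LYP-D3(BJ)/def2-SVP raises the barrier, counted from the separated molecules, by 3.5 kcal/mol. Next, in electronic energy in the gas phase, the change from B3LYP-D3(BJ)/def2-SVP to M06-2X/def2-TZVP//B3LYP-D3(BJ)/def2-SVP raises the barrier, counted from the separated molecules, by 6.3 kcal/mol. And for the remaining entry, in electronic energy in the gas phase, the change from B3LYP-D3(BJ)/def2-SVP to ωB97X-D/6-311+G(d,p)//B3LYP-D3(BJ)/def2-SVP raises the barrier, counted from the separated molecules, by 5.2 kcal/mol.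

Last comes the surrounding medium, in four continuum treatments of two solvents. The first pair shares a solvent: at B3LYP-D3(BJ)/def2-SVP, in electronic energy, a conductor-like polarizable continuum model of acetonitrile in place of the gas phase raises the barrier, counted from the separated molecules, by 3.4 kcal/mol. Its partner treatment tells a second number: at B3LYP-D3(BJ)/def2-SVP, in electronic energy, the SMD (solvation model based on density) continuum model of acetonitrile in place of the gas phase raises the barrier, counted from the separated molecules, by 2.6 kcal/mol. The other pair shares the other solvent: at B3LYP-D3(BJ)/def2-SVP, in electronic energy, a conductor-like polarizable continuum model of toluene in place of the gas phase raises the barrier, counted from the separated molecules, by 1.9 kcal/mol. Its partner treatment completes the set: at B3LYP-D3(BJ)/def2-SVP, in electronic energy, the SMD (solvation model based on density) continuum model of toluene in place of the gas phase raises the barrier, counted from the separated molecules, by 1.4 kcal/mol.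

The step leads to the ring of `COC(=O)c1nc(C2CC2)no1`. The step ends on a -49.6 kcal/mol reaction energy at B3LYP-D3(BJ)/def2-SVP in the gas phase, in electronic energy, between the minima at the two ends of the path. The path shows a -55.5 kcal/mol reaction energy at ωB97M-V/def2-TZVP//B3LYP-D3(BJ)/def2-SVP in the gas phase, in electronic energy, between the minima at the two ends of the path.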